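As drawn, `C[C:6](=O)[C@@:9]1(C)[CH:8]=[CH:3][C:7](c2ccccc2F)=[CH:2]1>>C[C:6](=O)[C@H:2]1[C:9](C)=[CH:8][CH:3]=[C:7]1c1ccccc1F` starts from a five-membered carbocycle whose ring carbon C9 carries two groups, an acetyl group and a methyl group, and whose ring carbon C7 carries an ortho-fluorophenyl group. As drawn, from left to right, this step is a [1,5]-sigmatropic shift of an acyl group around a cyclopentadiene ring.

The ring atoms of the reactant run C9, C8, C3, C7, C2 and back to C9. C9 is the one saturated ring carbon, a quaternary stereocentre bonded to C8, C2, the carbonyl carbon C6 and the carbon of the methyl group. The ring holds two double bonds, one between C8 and C3 and one between C7 and C2, and a single bond joins C3 to C7. C2, C3 and C8 each bear one hydrogen. C2 is a direct ring neighbour of C9, and its double-bond partner C7 is the carbon that bears the aryl group. The fluorine stands on the aryl ring, on the carbon next to the one attached to C7, and no bond of that ring changes as drawn. The acetyl group is attached through C6, and its oxygen and its methyl group keep their bonds to C6.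

One bond forms and one breaks: C6-C2 forms, and C6-C9 breaks. Around the ring, C9-C8 rises to a double bond, C7-C3 rises to a double bond, C2-C7 drops to a single bond, and C3-C8 drops to a single bond. In the product `C[C:6](=O)[C@H:2]1[C:9](C)=[CH:8][CH:3]=[C:7]1c1ccccc1F`, the saturated ring carbon and stereocentre is now C2, which bears the acetyl group and a hydrogen, while C9 bears the methyl group alone.

Counted from the reactant at its lowest located minimum: electronic energies, gas phase, geometries from B3LYP-D3(BJ)/def2-SVP throughout. This step's barrier reads 17.8 kcal/mol at B3LYP/def2-SVP and 17.5 kcal/mol at B3LYP-D3(BJ)/def2-SVP, a move by -0.3 kcal/mol. The 136 steps of its class computed alike show +0.4 kcal/mol in the median for that change, eight of ten between -0.3 kcal/mol and +1.2 kcal/mol: this step lies at the lower edge of that span. Between B3LYP/def2-SVP and B3LYP-D3(BJ)/def2-SVP the class's median move is small, +0.4 kcal/mol: on a next step of this class computed alike it is the allowance that counts: 0.8 kcal/mol around the barrier at B3LYP/def2-SVP with the median added, as in eight of ten or more of these steps. On this step itself 17.8 kcal/mol with the median added gives 18.2 kcal/mol, 0.7 kcal/mol from the 17.5 kcal/mol at B3LYP-D3(BJ)/def2-SVP: within that allowance; without the median added the miss is 0.3 kcal/mol; this step is itself among the 136 steps counted.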